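As a bench chemist I start where the forecaster started. It could see the drawing, the bonds that change, the level and the medium, and it could see no computed energy or length. The reaction as drawn is `C[N+:6](=[CH2:3])[N-:7]C(=O)C(F)(F)F.CC(=O)O[CH:4]=[CH2:9]>>CC(=O)O[C@@H:4]1[CH2:3][N:6](C)[N:7](C(=O)C(F)(F)F)[CH2:9]1`. As drawn, from left to right, this step is a 1,3-dipolar cycloaddition of an azomethine imine to an alkene. Partner A is `[CH2:3]=[N+:6](C)[N-:7]C(=O)C(F)(F)F`, which bears C3, N6 and N7, and partner B is `[CH2:9]=[CH:4]OC(C)=O`, which bears C4 and C9.

Reading the drawing, N6 carries a methyl group and the positive charge, and it is double-bonded to the methylene carbon C3. N7 carries the negative charge and the trifluoroacetyl group. C4 bears the acetoxy oxygen, and C9 is the plain methylene end of the alkene. Two bonds form, C3-C4 and N7-C9. C3-N6 drops to a single bond, and C4-C9 drops to a single bond. The product is a five-membered ring holding both nitrogens side by side.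

The forecaster reasoned that the trifluoroacetyl group would pull electron density out of the dipole and leave C3 as its most electrophilic site. The forecaster reasoned that the acetoxy group would make C9 the electron-rich end of the alkene. It concluded that joining C3 to C4 and N7 to C9 would pair these sites badly, and that polar help would be weak. The forecaster expected a balanced geometry, with both forming bonds of similar length and C3-C4 slightly shorter because the carbon end of the dipole should be the more reactive. The transition state should sit roughly midway along the path. The forecaster expected the poor pairing and the two withdrawing groups to push the barrier up.

Now the optimised structure. The saddle point carries a single imaginary frequency of 370i cm-1, and the path has a single stage. One new bond stands at C3-C4 at 2.18 Å at the transition state. The forecast of 2.20 Å for C3-C4 proved 0.02 Å too long, which counts as a hit. The other new bond stands at N7-C9 at 2.25 Å. The forecast of 2.28 Å for N7-C9 proved 0.03 Å too long, which counts as a hit. For scale, the finished ring has C3-C4 at 1.54 Å at the product end of the path and N7-C9 at 1.48 Å.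

How far have the bonds come at the saddle point? A note on the yardstick: charges are IAO charges and bond orders are Wiberg bond orders in the IAO basis, at B3LYP-D3(BJ)/def2-SVP. The two bonds drawn double in the partners stand at a C3-N6 bond order of 1.39 at the transition state and a C4-C9 bond order of 1.52. C3-C4 has made 37% of its change in bond order, and N7-C9 has made 29% of its change in bond order. The pair of new bonds shows a synchronicity of 0.88 at the transition state. On average the two forming bonds stand at 33% of their change in bond order at the transition state. The blind forecast that the transition state would be central does not hold: this is an early transition state.

Next, what passes between the partners. Partner B has given up 0.03 e of charge at the transition state, and partner A has taken up 0.03 e of charge at the transition state. Among the frontier orbitals, the gap from the HOMO of partner B to the LUMO of partner A at B3LYP-D3(BJ)/def2-SVP, 4.6 eV, is smaller than the gap from the HOMO of partner A to the LUMO of partner B at B3LYP-D3(BJ)/def2-SVP, 6.3 eV.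

Then comes the energy, the number I care about when planning a reaction. For all that follows, what follows is free energy (low modes after Grimme, 1 M) at ωB97M-V/def2-TZVP on geometries from B3LYP-D3(BJ)/def2-SVP in the gas phase, with each barrier counted from the complex of the two partners, wherever nothing else is named. Bending the two partners into their saddle-point shapes has a price: the electronic distortion energy of partner A at B3LYP-D3(BJ)/def2-SVP in the gas phase, 15.8 kcal/mol, is larger than that of partner B, 7.9 kcal/mol. Set against that stands an electronic interaction energy of -18.9 kcal/mol between the two distorted partners at the transition state at B3LYP-D3(BJ)/def2-SVP in the gas phase. The ring closure as a whole comes with a reaction energy of -34.7 kcal/mol between the minima at the two ends of the path, in free energy (low modes after Grimme, 1 M) at ωB97M-V/def2-TZVP//B3LYP-D3(BJ)/def2-SVP in the gas phase.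

Counted from the separated molecules, the calculation has a 4.9 kcal/mol barrier above the separated molecules, in electronic energy at B3LYP-D3(BJ)/def2-SVP in the gas phase. Counted from the complex, the climb comes out as a 17.3 kcal/mol barrier above the complex of the two partners, in free energy (low modes after Grimme, 1 M) at ωB97M-V/def2-TZVP//B3LYP-D3(BJ)/def2-SVP in the gas phase. The blind forecast of 23.0 kcal/mol for the barrier in free energy (low modes after Grimme, 1 M) above the complex of the two partners at ωB97M-V/def2-TZVP//B3LYP-D3(BJ)/def2-SVP in the gas phase proved 5.7 kcal/mol too high.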